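`C[C:1](=[O:9])[CH:7]=[C:2]=[O:4].FC(F)(F)[C:5]#[CH:6]>>C[c:1]1[o:9][cH:6][c:5](C(F)(F)F)[c:2](=[O:4])[cH:7]1`

`C[C:1](=[O:9])[CH:7]=[C:2]=[O:4].c1csc([C:5]#[CH:6])c1>>C[c:1]1[o:9][cH:6][c:5](-c2cccs2)[c:2](=[O:4])[cH:7]1`

The two reactions drawn here belong to one class: read from left to right, each is a [4+2] cycloaddition of an alpha-oxoketene with an alkyne to a 4H-pyran-4-one.

The trifluoromethyl member and the 2-thienyl member share one alpha-oxoketene: a methyl group sits on the ketone carbon C1, which carries O9 and is joined through C7, bearing one hydrogen, to the ketene carbon C2, and C2 carries O4. The partner in each reaction is a terminal alkyne with the triple bond C6-C5, and C6 bears a hydrogen. In both reactions two bonds form: O9-C6 and C2-C5. No bond is drawn as breaking. O9-C1 drops to a single bond, C1-C7 rises to a double bond, C7-C2 drops to a single bond, and the triple bond C6-C5 becomes a double bond. The one group that is changed stands on C5, a reacting atom and the alkyne carbon of the new bond C2-C5. In the trifluoromethyl member, C5 bears a carbon with three fluorines; in the 2-thienyl member, it bears a thiophene ring, bonded through the ring carbon next to sulfur. Each product is a six-membered ring of C1, O9, C6, C5, C2 and C7, with the methyl group on C1, O4 as the carbonyl oxygen on C2, and hydrogens on C6 and C7.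

The two barriers have one kind of zero: the separated molecules; the numbers compared are barriers at B3LYP-D3(BJ)/def2-SVP in the gas phase; both kinds of energy are asked on one set of geometries, optimised at B3LYP-D3(BJ)/def2-SVP, with the harmonic frequencies from there; at 1.0 kcal/mol or less a gap counts as too close to call; to get the zero-point-corrected energy, the harmonic vibrations' zero-point energy is added to the electronic energy.

The trifluoromethyl member's barrier stands at 13.8 kcal/mol and the 2-thienyl member's at 17.9 kcal/mol in electronic energy; the trifluoromethyl member's is the lower by 4.1 kcal/mol.

The barriers in the zero-point-corrected energy are 14.7 kcal/mol for the trifluoromethyl member and 18.9 kcal/mol for the 2-thienyl member; the trifluoromethyl member's is the lower by 4.2 kcal/mol.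

The trifluoromethyl member's barrier moves by +0.9 kcal/mol from electronic energy to the zero-point-corrected energy, the 2-thienyl member's by +1.0 kcal/mol; taken as the 2-thienyl member's barrier less the trifluoromethyl member's, the gap is +4.1 kcal/mol in electronic energy and +4.2 kcal/mol in the zero-point-corrected energy, a move of 0.1 kcal/mol.

Over 299 counted pairs, made of 216 reactions of this class, 1.0 kcal/mol is the median size of a barrier's move and 0.1 kcal/mol that of a gap's; eight of ten gaps move by 0.2 kcal/mol or less; of the 196 pairs whose gap is called in electronic energy, the order is kept in the zero-point-corrected energy by 194, turned round by none and too close to call for 2; this pair is among those counted.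

Where a further pair of the class comes in, what the gap is in electronic energy serves as the estimate in the zero-point-corrected energy, and 0.2 kcal/mol is what eight of ten keep within; against a gap's 0.1 kcal/mol, a barrier's own median move is 1.0 kcal/mol: twice as much or more; these numbers are on the change of the kind of energy alone, not on how true the harmonic treatment is.

This pair's own move of the gap, 0.1 kcal/mol, lies within the 0.2 kcal/mol of eight in ten; the order of the two holds, with the trifluoromethyl member the lower in electronic energy as in the zero-point-corrected energy.

How often such an estimate holds was counted on some computed cases of the class; for further cases it may hold less often.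

The electronic barriers are better taken from ωB97M-V/def2-TZVP, which on the same geometries gives 21.4 kcal/mol for the trifluoromethyl member and 25.9 kcal/mol for the 2-thienyl member.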